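From `[CH2:8]=[N+:3]=[N-:4].C/[CH:2]=[N:1]/c1ccc(Cl)cc1>>C[C@H:2]1[CH2:8][N:3]=[N:4][N:1]1c1ccc(Cl)cc1`, the bonds to be made are C8-C2 and N4-N1. C8-N3 and C2-N1 each drop to a single bond. C2 carries the methyl group, N1 carries the chlorophenyl group, and the ring of five atoms in the product runs through C2, C8, N3, N4 and N1. As drawn, from left to right, this step is a 1,3-dipolar cycloaddition of a diazo compound to an imine. How high is the saddle point of this step above the two starting molecules? And how far does that height move when the bare electronic energy gives way to other kinds of energy?

For what comes, unless something else is named, an energy here is an electronic energy at ωB97M-V/def2-TZVP on geometries from B3LYP-D3(BJ)/def2-SVP in the gas phase, and a barrier is counted from the separated molecules. The step faces a barrier in electronic energy above the separated molecules at ωB97M-V/def2-TZVP//B3LYP-D3(BJ)/def2-SVP in the gas phase that comes to 16.8 kcal/mol. Zero-point energy is the first term to enter, and the calculation arrives at a barrier in electronic energy with zero-point energy above the separated molecules at ωB97M-V/def2-TZVP//B3LYP-D3(BJ)/def2-SVP in the gas phase that comes to 18.9 kcal/mol. The enthalpy of activation is the difference in enthalpy between the saddle point and the separated molecules at a given temperature, with the vibrational energy of each included. For this step the enthalpy term appears as a barrier in enthalpy above the separated molecules at ωB97M-V/def2-TZVP//B3LYP-D3(BJ)/def2-SVP in the gas phase that comes to 17.9 kcal/mol. Free energy is the next kind, and here the step faces a barrier in free energy (harmonic, 1 atm) above the separated molecules at ωB97M-V/def2-TZVP//B3LYP-D3(BJ)/def2-SVP in the gas phase that comes to 30.5 kcal/mol. As a shift, going from electronic energy to free energy (harmonic, 1 atm) at B3LYP-D3(BJ)/def2-SVP in the gas phase raises the barrier, counted from the separated molecules, by 13.7 kcal/mol.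

The treatment of the low modes comes first, with a barrier in free energy (low modes after Grimme, 1 atm) above the separated molecules at ωB97M-V/def2-TZVP//B3LYP-D3(BJ)/def2-SVP in the gas phase that comes to 31.1 kcal/mol as its result. The standard state comes next, and the harmonic treatment then stands at a barrier in free energy (harmonic, 1 M) above the separated molecules at ωB97M-V/def2-TZVP//B3LYP-D3(BJ)/def2-SVP in the gas phase that comes to 28.6 kcal/mol. Its counterpart for the other treatment of the low modes is a barrier in free energy (low modes after Grimme, 1 M) above the separated molecules at ωB97M-V/def2-TZVP//B3LYP-D3(BJ)/def2-SVP in the gas phase that comes to 29.2 kcal/mol.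

Beyond the saddle point the path reaches the ring. The step has a -23.4 kcal/mol reaction energy in electronic energy between the minima at the two ends of the path at ωB97M-V/def2-TZVP//B3LYP-D3(BJ)/def2-SVP in the gas phase. The same path shows a -20.5 kcal/mol reaction energy in electronic energy between the minima at the two ends of the path at B3LYP-D3(BJ)/def2-SVP in the gas phase.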